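In `N/[CH:6]=[CH:1]/[CH:5]=[C:4]=O` an amino group sits on C6, which is joined by a double bond to C1. C1 is joined by a single bond to C5, and C5 opens the cumulated unit whose middle carbon C4 carries the oxygen. The product `N[C@@H:6]1[C@H:5]2[C:4](=O)[C@H:1]21` holds the same atoms as two three-membered rings that share the C5-C1 bond, with the carbonyl carbon C4 at one outer corner and the amine-bearing C6 at the other. Two new bonds are needed. C1-C4 forms, and C6-C5 forms. C6-C1 drops to a single bond, and C5-C4 drops to a single bond. The reacting atoms make up a ring of four atoms at the transition state.

The forecaster reasoned that the amino group on C6 makes C1 a nucleophilic carbon, and it reasoned that the ketene carbon C4 is the most electrophilic site of the molecule. Attack of C1 on C4 was therefore expected as the opening event. The forecaster thought that C6 and C5 would join only once that bond was largely made, and it expected the amino group to give this second closure no help. The path through the single saddle point should then show two discernible stages. The forecaster judged the product of two fused small rings to be costly to build, so the step was expected to run strongly uphill. The transition state should on that reasoning lie late. The barrier was expected to be that of a ring closure that builds small rings against their own resistance.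

To follow the bonds a measure is needed: by bond order is meant the Wiberg bond order in the IAO basis, by charge the IAO charge. For the energies, barriers are counted from the minimum at the reactant end of the path; unless something else is named they are given in electronic energy, in the gas phase, at B3LYP-D3(BJ)/def2-SVP. The place to look at in the molecule is the pair of closing contacts near the middle of the stretch, where at 49% of the stretch of the path in which the bonds change the electronic energy at B3LYP-D3(BJ)/def2-SVP in the gas phase is 47.0 kcal/mol above the minimum at the reactant end of the path, with C6-C5 at 2.21 Å (bond order 0.24), C1-C4 at 1.67 Å (0.64). Where does the saddle point stand? The calculation finds that the transition state lies at 60% of the stretch of the path in which the bonds change, and at the transition state, C6-C5 is less advanced than C1-C4. The climb comes out in the calculation as a barrier of 48.0 kcal/mol in electronic energy above the minimum at the reactant end of the path at B3LYP-D3(BJ)/def2-SVP in the gas phase. A single-point energy on the same geometry gives a barrier of 48.3 kcal/mol in electronic energy above the minimum at the reactant end of the path at ωB97M-V/def2-TZVP//B3LYP-D3(BJ)/def2-SVP in the gas phase. On the height, the blind forecast of 45.0 kcal/mol for the barrier in electronic energy above the minimum at the reactant end of the path at B3LYP-D3(BJ)/def2-SVP in the gas phase came out 3.0 kcal/mol too low. On the place of the saddle point, the blind forecast that the transition state would be late does not hold: judged by how far the bond changes have come, the transition state is central.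

Beyond the top the contact between the amine-bearing carbon and C5 is the thing to watch. The calculation shows that at 74% of the stretch of the path in which the bonds change the electronic energy at B3LYP-D3(BJ)/def2-SVP in the gas phase is 46.1 kcal/mol above the minimum at the reactant end of the path, with C6-C5 at 1.95 Å (bond order 0.53), C1-C4 at 1.53 Å (0.86). How do the two closures stand to each other along the whole stretch? By the calculation, C1-C4 is half changed at 42% of the stretch of the path in which the bonds change, while C6-C5 is half changed at 70% of that stretch. On the sequence, the blind forecast that C1-C4 would change before C6-C5 along the path holds: along the path C1-C4 changes before C6-C5. On the form of the path, the forecast that the path would run in two stages does not hold: the path has a single stage.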